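A forecaster working from structures alone saw the drawn reaction and the bonds marked as changing, and it saw no computed number of any kind. The height of the barrier and the shape of the transition state were hidden from it. The reaction is `C/[N:5]=[C:8](\C)[O:6][c:3]1cccc(-c2ncco2)c1>>C[N:5]([C:8](C)=[O:6])[c:3]1cccc(-c2ncco2)c1`. On the left, N5 carries a methyl group and is double-bonded to C8. C8 bears a second methyl group and O6, and O6 links C8 to C3 of the benzene ring. An oxazole ring stands on that benzene ring meta to C3, and none of its bonds is among those that change in the drawing. On the right, N5 is bonded to its methyl group, to C8 and to C3, and C8 carries a double bond to O6. C3-N5 forms and C3-O6 breaks. O6-C8 rises to a double bond and C8-N5 drops to a single bond. The aryl group thus leaves O6 and ends on N5, and the imidate becomes a tertiary amide.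

The step drawn here, read from left to right, is a Chapman rearrangement.

The forecaster pictured a concerted shift of the aryl group, with C3, N5, C8 and O6 all partly bonded in one cyclic arrangement. It pictured the lone pair on N5 attacking C3 during the stretching of C3-O6. The forecaster reasoned that the ring would have to tilt for C3 to bridge N5 and O6. The forecaster also thought that the lone pair would be poorly aligned for attack at short range. From these points it concluded that the shift should be thermally demanding. The forecaster argued that the small span from N5 to O6 across C8 would hold the arrangement close to symmetric. It expected C3-N5 and C3-O6 to be stretched to similar lengths, with the forming bond slightly longer than the breaking one. The forecaster judged that the transition state would be central.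

The energy of the step is the next question. Energies are given in electronic energy with zero-point energy at ωB97M-V/def2-TZVP//B3LYP-D3(BJ)/def2-SVP in the gas phase, unless something else is named, and a barrier is counted from the minimum at the reactant end of the path. Over the whole step the calculation finds a reaction energy of -16.5 kcal/mol in electronic energy with zero-point energy between the minima at the two ends of the path at ωB97M-V/def2-TZVP//B3LYP-D3(BJ)/def2-SVP in the gas phase. The same calculation assigns the step a barrier of 39.1 kcal/mol in electronic energy with zero-point energy above the minimum at the reactant end of the path at ωB97M-V/def2-TZVP//B3LYP-D3(BJ)/def2-SVP in the gas phase. The blind forecast of 41.0 kcal/mol for the barrier in electronic energy with zero-point energy above the minimum at the reactant end of the path at ωB97M-V/def2-TZVP//B3LYP-D3(BJ)/def2-SVP in the gas phase lies 1.9 kcal/mol over the calculated value and counts as a hit.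

The geometry of the path comes next. The path runs in one stage. Its saddle point carries a single imaginary frequency of 598i cm-1. Of the stretching of the two forming and breaking bonds in the imaginary mode, C3-N5 makes up 45%, and of the stretching of the two forming and breaking bonds in the imaginary mode, C3-O6 makes up 55%.

The bond that must break starts from a C3-O6 distance of 1.38 Å at the reactant end of the path. The optimised saddle point has a C3-O6 distance of 1.70 Å at the transition state. The forecast of 1.92 Å for C3-O6 is 0.22 Å longer than the calculated value.

The new bond ends with a C3-N5 distance of 1.43 Å at the product end of the path. Its value at the saddle point comes out as a C3-N5 distance of 1.82 Å at the transition state. The forecast of 1.98 Å for C3-N5 is 0.16 Å longer than the calculated value.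

Distances are one measure of the reorganisation, and the electronic structure offers a second. As that second measure, by bond order is meant the Wiberg bond order in the IAO basis, by charge the IAO charge, at B3LYP-D3(BJ)/def2-SVP. For the nitrogen atom the calculation has -0.33 e on N5 at the reactant end of the path, then -0.22 e on N5 at the transition state. For the oxygen atom it has -0.33 e on O6 at the reactant end of the path, then -0.39 e on O6 at the transition state. The migrating carbon stands at 0.21 e on C3 at the reactant end of the path, then 0.24 e on C3 at the transition state.

The bonds drawn as forming and breaking appear at the saddle point as C3-N5 with a bond order of 0.52 and C3-O6 with a bond order of 0.58. The two bonds at C8 appear as O6-C8 with a bond order of 1.27 and C8-N5 with a bond order of 1.56. How far the reacting pair has come is the last question. C3-N5 has covered 49% of the way to its product bond order, and C3-O6 has covered 41% of the way to its product bond order. The two forming and breaking bonds have made 45% of their change in bond order on average. The blind forecast that the transition state would be central holds: the transition state is central.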